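`CO[c:1]1o[cH:7][cH:4][cH:3]1.c1coc([CH:6]=[O:8])n1`

I start with the ring of reacting atoms at the saddle point: six atoms, C1, C3, C4, C7, O8 and C6, labelled in `CO[c:1]1o[cH:7][cH:4][cH:3]1.c1coc([CH:6]=[O:8])n1>>CO[C@:1]12O[C@H:7]([CH:4]=[CH:3]1)[O:8][C@@H:6]2c1ncco1`. I walk around it. C1 goes to C3, C3 to C4, C4 to C7, then across to O8, O8 to C6, and C6 back to C1. This saddle point is endo.

Now the structures. In `CO[c:1]1[cH:3][cH:4][cH:7]o1`, C1 and C7 are the two carbons beside the ring oxygen. C1 carries the methoxy group, and C7 carries a hydrogen. In `[O:8]=[CH:6]c1ncco1`, C6 and O8 are the carbon and oxygen of the aldehyde group. C6 keeps its hydrogen and its five-membered ring.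

Next I read the changes off the drawing. C1-C6 forms. C7-O8 forms. That makes two new bonds. C6-O8 drops to a single bond. C1-C3 drops to a single bond. C4-C7 drops to a single bond. C3-C4 rises to a double bond. The old ring oxygen stays on C1 and C7. The methoxy group stays on C1.

The step drawn here, read from left to right, is a hetero-Diels-Alder reaction of a diene with a heterodienophile.

That settles the bonds, and I move to the energies. The saddle point and the minima on both sides were optimised at B3LYP-D3(BJ)/def2-SVP, in gas phase. Every other level here is a single point on those structures. Three questions are open. How high is the barrier at each level? What reaction energy goes with each level? How far does each single point stand from the optimisation level?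

I fix the convention now: what follows is electronic energy at B3LYP-D3(BJ)/def2-SVP in the gas phase, with each barrier counted from the separated molecules, wherever nothing else is named.

My reference is a barrier of 19.7 kcal/mol at B3LYP-D3(BJ)/def2-SVP in the gas phase, in electronic energy, above the separated molecules. I write that down and take the single points one at a time. The first one brings a barrier of 26.2 kcal/mol at B3LYP/6-31G(d)//B3LYP-D3(BJ)/def2-SVP in the gas phase, in electronic energy, above the separated molecules. The second one brings a barrier of 22.1 kcal/mol at M06-2X/def2-TZVP//B3LYP-D3(BJ)/def2-SVP in the gas phase, in electronic energy, above the separated molecules. The third one brings a barrier of 24.4 kcal/mol at ωB97X-D/def2-TZVP//B3LYP-D3(BJ)/def2-SVP in the gas phase, in electronic energy, above the separated molecules.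

Now the far end of the step, the bridged product `CO[C@]12C=C[C@H](O[C@@H]1c1ncco1)O2`. I keep the same order of levels. My reference here is a reaction energy of 4.4 kcal/mol at B3LYP-D3(BJ)/def2-SVP in the gas phase, in electronic energy, between the separate, relaxed molecules of the two sides. The first single point brings a reaction energy of 9.8 kcal/mol at B3LYP/6-31G(d)//B3LYP-D3(BJ)/def2-SVP in the gas phase, in electronic energy, between the separate, relaxed molecules of the two sides. The second one brings a reaction energy of 1.2 kcal/mol at M06-2X/def2-TZVP//B3LYP-D3(BJ)/def2-SVP in the gas phase, in electronic energy, between the separate, relaxed molecules of the two sides. The third one brings a reaction energy of 4.0 kcal/mol at ωB97X-D/def2-TZVP//B3LYP-D3(BJ)/def2-SVP in the gas phase, in electronic energy, between the separate, relaxed molecules of the two sides.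

One question remains, and I return to the barrier. I set each single point against the optimisation level, in the same order. For the first one, going from B3LYP-D3(BJ)/def2-SVP to B3LYP/6-31G(d)//B3LYP-D3(BJ)/def2-SVP, in electronic energy in the gas phase, raises the barrier, counted from the separated molecules, by 6.5 kcal/mol. For the second one, going from B3LYP-D3(BJ)/def2-SVP to M06-2X/def2-TZVP//B3LYP-D3(BJ)/def2-SVP, in electronic energy in the gas phase, raises the barrier, counted from the separated molecules, by 2.4 kcal/mol. For the third one, going from B3LYP-D3(BJ)/def2-SVP to ωB97X-D/def2-TZVP//B3LYP-D3(BJ)/def2-SVP, in electronic energy in the gas phase, raises the barrier, counted from the separated molecules, by 4.7 kcal/mol.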